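Let us start with what we have drawn on the board: `Cl[C:4]1=[CH:6]C[CH:9]=[CH:5]1.C/[N:1]=[CH:7]/c1ccoc1>>C[N:1]1[C@@H:9]2C[C@@H:6]([C:4](Cl)=[CH:5]2)[C@H:7]1c1ccoc1`. The five-membered ring on the left carries a chlorine on C4. C4 is bonded to C5 and C6, and C5 is bonded to C9. A methylene carbon links C6 and C9, the two ends of the diene. On the imine, N1 carries a methyl group and C7 carries a furan ring.

The step drawn here, read from left to right, is a hetero-Diels-Alder reaction of a diene with a heterodienophile.

Reading the drawing, we see C6-C7 and C9-N1 form. C4-C5 rises to a double bond, and C6-C4, C5-C9 and C7-N1 each drop to a single bond.

How hard should this be? From the structures one would expect a sluggish imine, with nothing to pull electron density out of its carbon-nitrogen double bond. The forecaster thought the furan ring would do little to lower the orbital gap. It reasoned that the chlorine on C4 would be poorly placed to help. The forecaster concluded that none of these groups would do much to ease the climb.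

For the whole step, the forecaster reasoned that two new bonds would be bought with one carbon-carbon and one carbon-nitrogen pi bond. It expected the step to run downhill, with the nitrogen partner and the bridged frame trimming the gain. The conjugation between imine and furan should also be given up.

Now we need numbers, and we agree that the level is ωB97M-V/def2-TZVP//B3LYP-D3(BJ)/def2-SVP in the gas phase, the energies are given in electronic energy and a barrier is counted from the separated molecules, unless something else is named. At the saddle point the reacting atoms form a ring of six atoms, in the endo shape. The calculation finds a barrier of 27.0 kcal/mol in electronic energy above the separated molecules at ωB97M-V/def2-TZVP//B3LYP-D3(BJ)/def2-SVP in the gas phase. On the height of this climb, the blind forecast of 27.0 kcal/mol for the barrier in electronic energy above the separated molecules at ωB97M-V/def2-TZVP//B3LYP-D3(BJ)/def2-SVP in the gas phase proved exactly right, which counts as a hit.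

Let us walk through the other kinds of energy for this same saddle point. Zero-point energy is the vibrational energy that a molecule keeps even in its lowest quantum state. With that term included, we write a barrier of 28.6 kcal/mol in electronic energy with zero-point energy above the separated molecules at ωB97M-V/def2-TZVP//B3LYP-D3(BJ)/def2-SVP in the gas phase. Enthalpy comes next, with a barrier of 27.9 kcal/mol in enthalpy above the separated molecules at ωB97M-V/def2-TZVP//B3LYP-D3(BJ)/def2-SVP in the gas phase. Turning to free energy, we have a barrier of 42.2 kcal/mol in free energy (harmonic, 1 atm) above the separated molecules at ωB97M-V/def2-TZVP//B3LYP-D3(BJ)/def2-SVP in the gas phase. Treating the low modes after Grimme, we write a barrier of 43.0 kcal/mol in free energy (low modes after Grimme, 1 atm) above the separated molecules at ωB97M-V/def2-TZVP//B3LYP-D3(BJ)/def2-SVP in the gas phase. Then we change the standard state, and the harmonic treatment gives a barrier of 40.3 kcal/mol in free energy (harmonic, 1 M) above the separated molecules at ωB97M-V/def2-TZVP//B3LYP-D3(BJ)/def2-SVP in the gas phase. The treatment after Grimme gives a barrier of 41.1 kcal/mol in free energy (low modes after Grimme, 1 M) above the separated molecules at ωB97M-V/def2-TZVP//B3LYP-D3(BJ)/def2-SVP in the gas phase.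

Where does the step lead? We record a reaction energy of -15.4 kcal/mol in electronic energy between the separate, relaxed molecules of the two sides at ωB97M-V/def2-TZVP//B3LYP-D3(BJ)/def2-SVP in the gas phase. The blind forecast of -16.0 kcal/mol for the reaction energy in electronic energy between the separate, relaxed molecules of the two sides at ωB97M-V/def2-TZVP//B3LYP-D3(BJ)/def2-SVP in the gas phase proved 0.6 kcal/mol too low, which counts as a hit. Our board also carries a reaction energy of -11.5 kcal/mol in electronic energy between the minima at the two ends of the path at ωB97M-V/def2-TZVP//B3LYP-D3(BJ)/def2-SVP in the gas phase. We add a reaction energy of -7.3 kcal/mol in electronic energy between the minima at the two ends of the path at B3LYP-D3(BJ)/def2-SVP in the gas phase.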